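On seeing `N#Cc1ccc([N:8]=[N+:7]=[N-:5])cc1.C/[CH:6]=[CH:9]/[N+](=O)[O-]>>C[C@@H:6]1[N:5]=[N:7][N:8](c2ccc(C#N)cc2)[C@H:9]1[N+](=O)[O-]` the forecaster reasoned that the nitro group should make the carbon-carbon double bond strongly electron poor. As drawn, from left to right, this step is a 1,3-dipolar cycloaddition of an azide to an alkene. Here partner A is `N#Cc1ccc([N:8]=[N+:7]=[N-:5])cc1`, which bears N5, N7 and N8, and partner B is `C/[CH:6]=[CH:9]/[N+](=O)[O-]`, which bears C6 and C9. In the drawn structures N8 carries the aryl ring with its cyano group, N7 stands in the middle of the nitrogen chain and N5 stands at its end. C6 carries the methyl group and C9 carries the nitro group. Two bonds form, N5-C6 and N8-C9, and they close a five-membered ring of N5, N7, N8, C9 and C6. In the same step C9-C6 drops to a single bond, and so does N8-N7.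

The forecaster expected the main orbital interaction to run from the filled orbital of partner A to the empty orbital of partner B. The forecaster mistakenly assumed the largest coefficient of the filled orbital to lie on N5, though in an azide it lies on the substituted nitrogen, here N8, and took that of the empty orbital to lie on C6. The forecaster reasoned that this N5-C6 interaction would carry the bonding at the saddle point. It reasoned too that the aryl ring on N8 and the nitro group on C9 would keep N8-C9 long. N5-C6 was thus expected to be noticeably shorter than N8-C9. For the barrier, the forecaster reasoned that the cyano group would lower the filled orbital of partner A and weaken the orbital match slightly. The nitro group should lower the empty orbital of partner B and help that match. The forecaster weighed these two effects against each other to reach a figure in enthalpy. The forecaster reasoned that ring formation would turn two pi bonds into two sigma bonds and be strongly exothermic. The forecaster argued that such a step, with its bonds still long and the carbons of partner B only partly pyramidalized, should have its transition state on the reactant side. The forecaster concluded that the transition state would be early.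

The optimised path takes up these questions one at a time. In the calculation the path runs in one stage, and its saddle point has a single imaginary frequency of 390i cm-1. The bond at the methyl-bearing carbon comes out with N5-C6 measuring 2.02 Å at the transition state. The forecast of 2.10 Å for N5-C6 is 0.08 Å longer than the calculated value and counts as a hit. At the other end of partner A the optimised structure shows N8-C9 measuring 2.13 Å. The forecast of 2.40 Å for N8-C9 is 0.27 Å longer than the calculated value. The finished ring has N5-C6 measuring 1.48 Å at the product end of the path and N8-C9 measuring 1.43 Å. Of the stretching of the two forming bonds in the imaginary mode, N5-C6 makes up 63%.

Bond orders give a second view of the same geometry, and the bond orders are of Wiberg's kind, in the IAO basis and the charges are IAO charges, at B3LYP-D3(BJ)/def2-SVP. Between the new bonds, the bond order of N8-C9 at the transition state, 0.33, is smaller than that of N5-C6, 0.42. The bonds already present in the partners stand at an N8-N7 bond order of 1.39 at the transition state, an N7-N5 bond order of 2.07 and a C9-C6 bond order of 1.44. N5-C6 has covered 43% of the way to its product bond order, and N8-C9 has covered 32% of the way to its product bond order. The two forming bonds have made 38% of their change in bond order on average. The blind forecast that the transition state would be early holds: this is an early transition state. Charge moves between the partners as well: partner A has taken up 0.03 e of charge at the transition state, and partner B has given up 0.03 e of charge at the transition state.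

Energies come next: unless something else is named, barriers are counted from the separated molecules and given in enthalpy, in the gas phase, at ωB97M-V/def2-TZVP//B3LYP-D3(BJ)/def2-SVP. The step as a whole has a reaction energy that comes to -28.4 kcal/mol between the separate, relaxed molecules of the two sides, in enthalpy at ωB97M-V/def2-TZVP//B3LYP-D3(BJ)/def2-SVP in the gas phase. At the saddle point, the electronic distortion energy of partner B at B3LYP-D3(BJ)/def2-SVP in the gas phase, 9.5 kcal/mol, is smaller than that of partner A, 24.1 kcal/mol. Against this stands an electronic interaction energy of -20.6 kcal/mol between the two distorted partners at the transition state at B3LYP-D3(BJ)/def2-SVP in the gas phase. One figure for the climb is a 12.9 kcal/mol barrier above the separated molecules, in electronic energy at B3LYP-D3(BJ)/def2-SVP in the gas phase. The second figure for the climb is a 20.0 kcal/mol barrier above the separated molecules, in enthalpy at ωB97M-V/def2-TZVP//B3LYP-D3(BJ)/def2-SVP in the gas phase. The blind forecast of 17.0 kcal/mol for the barrier in enthalpy above the separated molecules at ωB97M-V/def2-TZVP//B3LYP-D3(BJ)/def2-SVP in the gas phase lies 3.0 kcal/mol under the calculated value.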